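`[F:7][C:8][F:6].COc1ccccc1C(C)(C)[C:9]#[CH:4]>>COc1ccccc1C(C)(C)[C:9]1=[CH:4][C:8]1([F:7])[F:6]`

`[F:7][C:8][F:6].CC(C)(c1ccc(Br)cc1)[C:9]#[CH:4]>>CC(C)(c1ccc(Br)cc1)[C:9]1=[CH:4][C:8]1([F:7])[F:6]`

One class holds both reactions shown: taken from left to right as drawn, either one is an addition of a singlet carbene to an alkyne (a cyclopropene forms).

The 2-methoxyphenyl member and the 4-bromophenyl member share the same carbene on the left-hand side, with the fluorine atoms F6 and F7 on its carbon C8. Beside the carbene, each left-hand side holds a terminal alkyne with a triple bond between C4 and C9. C4 is the terminal carbon and carries a hydrogen atom. C9 is bonded to a quaternary carbon that carries two methyl groups and a benzene ring. Each right-hand side is one molecule, a cyclopropene, whose three-membered ring consists of C4, C8 and C9. This molecule has two bonds that the left-hand side lacks, C8-C4 and C8-C9. No bond is gone, and C4-C9, drawn triple on the left, is drawn double in the ring. The changed group is the aryl group on the quaternary carbon: 2-methoxyphenyl in one member, 4-bromophenyl in the other. This quaternary carbon lies between C9 and the benzene ring, so the aryl group stands on none of the atoms C4, C8 and C9 and next to C9. In the 2-methoxyphenyl member, the methoxy group sits on the ring carbon adjacent to the one bonded to the quaternary carbon, with its oxygen four bonds from C9. In the 4-bromophenyl member, the bromine atom sits on the ring carbon opposite that attachment point, six bonds from C9. Each of these positions is the same on the left-hand and right-hand sides.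

Neither kind of energy has structures of its own: structures and harmonic frequencies are those of B3LYP-D3(BJ)/def2-SVP; only the kind of energy changes; level and medium stay B3LYP-D3(BJ)/def2-SVP and the gas phase; right-hand side less left-hand side, taken between the separate, relaxed molecules of the two sides: that is either member's reaction energy; reaction energies are ranked with their signs, the more negative being the lower, and not ranked at 1.0 kcal/mol or less apart; a molecule's zero-point-corrected energy takes in, beside the electronic energy, the energy that its harmonic vibrations keep at absolute zero.

The 2-methoxyphenyl member has a reaction energy of -60.1 kcal/mol in electronic energy, the 4-bromophenyl member one of -58.4 kcal/mol, so that the 2-methoxyphenyl member lies 1.7 kcal/mol lower.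

In the zero-point-corrected energy, -56.2 kcal/mol is computed as the reaction energy of the 2-methoxyphenyl member, -54.5 kcal/mol as that of the 4-bromophenyl member: a difference of 1.7 kcal/mol, and the 2-methoxyphenyl member lies lower.

The 4-bromophenyl member's reaction energy less the 2-methoxyphenyl member's equals the energy of an exchange on paper, in which the 4-bromophenyl member's reaction runs forwards and the 2-methoxyphenyl member's backwards.

From electronic energy to the zero-point-corrected energy, +3.9 kcal/mol is the shift of the 2-methoxyphenyl member's reaction energy and +3.9 kcal/mol that of the 4-bromophenyl member's: the difference stays at +1.7 kcal/mol, the same to the tenth.

From 147 reactions of this class 249 pairs were formed and counted: one reaction energy shifts by 3.7 kcal/mol and a pair's difference by 0.1 kcal/mol (median sizes); in eight pairs out of ten the difference changes by 0.2 kcal/mol at most; a lower member can be named in electronic energy in 101 pairs: in the zero-point-corrected energy the same member is lower in 96, the other in none, and the call is too close in 5; this pair is one of the pairs counted for the class.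

Given a further pair from this class, the difference in the zero-point-corrected energy can be put equal to the one in electronic energy, a rule that is off by 0.2 kcal/mol or less eight times out of ten; of the 101 ranked pairs the ranking survives in 96; single reaction energies are shifted at least twice as much, 3.7 kcal/mol against 0.1 kcal/mol in the median; what is measured is the change of the kind of energy, not the error of the harmonic treatment.

In this pair the difference is the same to the tenth at both settings, within the rule's 0.2 kcal/mol; the ranking is the same both times: the 2-methoxyphenyl member lies lower in electronic energy and in the zero-point-corrected energy.

How often such an estimate holds was counted on some computed cases of the class; for further cases it may hold less often.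

The electronic reaction energies are better taken from ωB97M-V/def2-TZVP, which on the same geometries gives -52.7 kcal/mol for the 2-methoxyphenyl member and -50.8 kcal/mol for the 4-bromophenyl member.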